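Take the reaction as drawn, `c1coc(/[N:5]=[CH:2]/[CH:9]=[N+:8]=[N-:3])c1>>c1coc(-[n:5]2[n:3][n:8][cH:9][cH:2]2)c1`, and start with what sits on the reacting atoms. What does N5 carry? It carries a furan ring, joined through the ring carbon next to the oxygen, and that ring stands on N5 on both sides of the arrow. N5 is an imine nitrogen, double-bonded to C2. And C2? It bears one hydrogen and is joined by a single bond to C9. C9 bears one hydrogen as well, and it is the carbon of a diazo group: C9 is double-bonded to N8, and N8 is double-bonded to N3. N8 has a formal plus charge and N3 a formal minus charge. Note that N3 is the terminal nitrogen of that group and carries no substituent.

Now count along the chain for yourself: N5, C2, C9, N8, N3. You have five atoms, with N5 at one end and N3 at the other, so a bond between those two ends closes a ring. Look at the right-hand side of the arrow. The product holds a five-membered ring, a triazole, with three nitrogens in a row and two carbons, and the furan ring stands on one of those nitrogens.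

Which bonds must change to get there? N5-N3 forms, and it is the one new bond. C2-C9 rises to a double bond, and N5-C2 and C9-N8 each drop to a single bond. N8-N3 is drawn double on both sides. The two formal charges of the reactant are absent from the product. Does anything enter or leave? Nothing does: C2 and C9 each keep their hydrogen, and reactant and product are isomers. One molecule closes onto itself, with no partner involved.

So how high is the pass from the open chain to the ring?

No structure was relaxed in a solvent: each number there rests on single points at the gas-phase geometries and is set against the gas phase; energies are electronic, at B3LYP-D3(BJ)/def2-SVP, the barrier counted from the minimum at the reactant end of the path; 0.5 kcal/mol or less counts as about the same. The calculation finds a barrier of 9.4 kcal/mol in the gas phase. With the conductor-like model, acetonitrile raises the barrier by 1.2 kcal/mol; toluene raises it by 0.7 kcal/mol. With SMD, acetonitrile raises the barrier by 0.4 kcal/mol; toluene lowers it by 0.3 kcal/mol: both count as about the same as in the gas phase. For toluene SMD leaves the barrier 1.0 kcal/mol below the conductor-like model's, the larger of the two gaps between the models. By charge is meant the IAO charge. The labelled atoms are the five of the chain as drawn, N5, C2, C9, N8 and N3, and at them N5-N3 forms, C2-C9 rises to a double bond, N5-C2 and C9-N8 each drop to a single bond, and N8-N3, though drawn double on both sides, counts among the changing bonds as well, by its computed bond order. At the transition state the labelled atoms bear 0.32 e less charge, signs aside, than at the reactant end of the path. Of every 100 steps computed alike whose labelled atoms bear over 0.10 e less charge, signs aside, at the transition state, acetonitrile in the conductor-like model lowers the barrier in 31, leaves it about the same in 36 and raises it in 33: this step is one of the 33 with the higher barrier; in SMD acetonitrile leaves this step's barrier about the same.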